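`C[Si](C)(C)[C:2](=[CH2:9])[CH-:6][N+:3]#[C:4]C>>C[Si](C)(C)[C:2]1=[CH:6][N:3]=[C:4](C)[CH2:9]1`

`C[C:4]#[N+:3][CH-:6][C:2](Oc1ccccc1)=[CH2:9]>>C[C:4]1=[N:3][CH:6]=[C:2](Oc2ccccc2)[CH2:9]1`

The two reactions shown share their class: either one, taken from left to right as drawn, is a 1,5-electrocyclisation of a C-vinyl nitrile ylide.

Single change between the two: C2 carries a trimethylsilyl group, bound through silicon, in the trimethylsilyl member and a phenoxy group, bound through oxygen, in the phenoxy member. Left-hand side of each: an open chain with a methyl group on C4, C4 triple-bonded to N3, N3 bonded to C6, C6 bonded to C2, and C2 double-bonded to the terminal methylene carbon C9. Formal charges there: plus on N3, minus on C6. Right-hand side of each: a neutral five-membered ring of C2, C6, N3, C4 and C9. New on the right is the C4-C9 bond, which closes that ring. No pair of atoms loses its connection outright. C2-C9 drops to a single bond, C6-C2 rises to a double bond, and C4-N3 is drawn triple on the left and double on the right. The changed group stands directly on C2 on both sides, so it is on an atom whose bonds change, and that atom is next to C9, one end of the new bond.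

Only the kind of energy changes; level and medium stay B3LYP-D3(BJ)/def2-SVP and the gas phase; the same structures, optimised at B3LYP-D3(BJ)/def2-SVP, are used for both kinds of energy, and the harmonic frequencies come from that level; right-hand side less left-hand side, taken between the reactant and the product, each at its lowest located minimum: that is either member's reaction energy; lower means more negative or less positive, and a lower member is named only where the two differ by more than 1.0 kcal/mol; in the free energies the temperature is 298.15 K and each molecule is an ideal gas at 1 atm.

For the reaction energy in electronic energy the calculation returns -42.3 kcal/mol for the trimethylsilyl member and -38.9 kcal/mol for the phenoxy member; the difference comes to 3.4 kcal/mol, and the lower value belongs to the trimethylsilyl member.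

In free energy the trimethylsilyl member shows a reaction energy of -40.1 kcal/mol, the phenoxy member one of -34.8 kcal/mol; the two differ by 5.3 kcal/mol, with the trimethylsilyl member the lower.

The difference, the phenoxy member's reaction energy less the trimethylsilyl member's, is itself a reaction energy: that of a formal exchange, the phenoxy member's reaction run forwards and the trimethylsilyl member's run backwards.

From electronic energy to free energy, +2.2 kcal/mol is the shift of the trimethylsilyl member's reaction energy and +4.1 kcal/mol that of the phenoxy member's; that takes the difference from +3.4 kcal/mol to +5.3 kcal/mol: a change of 1.9 kcal/mol.

From 108 reactions of this class 121 pairs were formed and counted: the median sizes are 3.9 kcal/mol for the shift of a reaction energy and 0.7 kcal/mol for the change of a difference; in eight pairs out of ten the change stays at 1.1 kcal/mol or less; ranking is possible in electronic energy for 82 pairs: in free energy the ranking comes out the same in 79, opposite in none, too close to call in 3; this pair was itself counted for the class.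

Given a further pair from this class, take the difference in free energy to be its value in electronic energy: within 1.1 kcal/mol of that value eight times out of ten; in 79 of the 82 ranked pairs the lower member stays the same; single reaction energies are shifted at least twice as much, 3.9 kcal/mol against 0.7 kcal/mol in the median; what is measured is the change of the kind of energy, not the error of the harmonic treatment.

For this pair the rule is off by 1.9 kcal/mol, a miss outside the 1.1 kcal/mol that covers eight pairs in ten; in electronic energy as in free energy, the lower reaction energy belongs to the trimethylsilyl member.

How often such an estimate holds was counted on some computed cases of the class; for further cases it may hold less often.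

The electronic reaction energies are better taken from ωB97M-V/def2-TZVP, which on the same geometries gives -52.1 kcal/mol for the trimethylsilyl member and -47.1 kcal/mol for the phenoxy member.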